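How should I read this step, and what do I make of the barrier quoted for it?

Begin with what the drawing puts on the reacting atoms: `CC(C)O/C=[C:4]1/[CH2:8][C:7](=O)[O:9]1>>CC(C)OC=[C:4]=[CH2:8].O=[C:7]=[O:9]`. The step drawn here, read from left to right, is a loss of carbon dioxide from a 4-alkylidene beta-lactone to an allene.

Take the reactant, `CC(C)O/C=[C:4]1/[CH2:8][C:7](=O)[O:9]1`, one atom at a time. Its four-membered ring is made of C4, C8, C7 and O9. C4 is a ring carbon with a double bond to a carbon outside the ring, and that outer carbon bears one hydrogen and an isopropoxy group, attached through its oxygen. C8 is a methylene carbon, with two hydrogens, joined to C4 and to C7. C7 is the carbonyl carbon of the lactone, with a doubly bonded oxygen outside the ring and a single bond to the ring oxygen O9. O9 is joined to C7 and to C4.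

Two bonds break, C8-C7 and O9-C4, and they stand opposite each other in the ring. C8-C4 rises to a double bond, which gives C4 two double bonds and makes C8 the methylene end of the allene. C7-O9 rises to a double bond, and C7 now bears two doubly bonded oxygens as carbon dioxide.

In this class one molecule passes through the saddle point; level, geometries and harmonic frequencies: B3LYP-D3(BJ)/def2-SVP; an ideal gas, 298.15 K, 1 atm; barriers count from the reactant at its lowest located minimum. Zero-point energy, thermal enthalpy and entropy all change on the way up; the first two changes, and minus the temperature times the third, make the electronic barrier a free energy of activation. A correction of -3.9 kcal/mol leads from this step's barrier of 47.5 kcal/mol in electronic energy to 43.6 kcal/mol in free energy. A lone molecule gives up neither its translation nor much of its rotation on the way up, so the entropy term stays small: -1.3 kcal/mol. In the 60 steps counted for this class the median correction is -3.9 kcal/mol, four in five from -4.5 kcal/mol to -3.1 kcal/mol; this step's correction lies inside that range. With only the electronic barrier of a further step in hand: take off 3.9 kcal/mol, keep 0.8 kcal/mol as margin; at least four of five counted steps lay inside. On this step the rule predicts 43.6 kcal/mol, the calculation finds 43.6 kcal/mol, 0.0 kcal/mol away, inside the margin.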